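`N/[CH:3]=[CH:8]\[C:4](O)=[CH2:5]`

The amino group sits on C3 and the hydroxyl group on C4 in this step: `N/[CH:3]=[CH:8]\[C:4](O)=[CH2:5]>>N[C@H:3]1[CH2:5][C:4](O)=[CH:8]1`. In this step a carbon-carbon bond forms, a carbon-carbon single bond becomes a double bond and two carbon-carbon double bonds become single bonds; the steps of its class, steps that start from one molecule, taken from a public data set and computed anew, all share this pattern of bonds between the same elements. Of a structure only the changing bonds, and which of them have an atom in common, decide on membership; 10 non-hydrogen atoms is the largest member's size. The reactant `[CH2:5]=[C:4](O)/[CH:8]=[CH:3]\N` is a butadiene, an open chain of four carbons that runs C3, C8, C4, C5, with double bonds at C8-C3 and C4-C5 and a single bond at C4-C8 between them. C3 is one end of the chain and carries the nitrogen and one hydrogen. C5 is the other end, a methylene end with two hydrogens and no substituent. C8 carries one hydrogen, and C4 carries the hydroxyl group. As drawn, the amino group and C4 stand on the same side of the C8-C3 double bond. The two ends of the chain join as C3-C5 forms. C4-C5 drops to a single bond, C8-C3 drops to a single bond, and C4-C8 rises to a double bond. At the saddle point the reacting atoms form a ring of four atoms. The product `N[C@@H:3]1[CH:8]=[C:4](O)[CH2:5]1` is a cyclobutene, with a ring of four carbons. C3 now bears the amino group, one hydrogen and two ring carbons, and is a stereocentre. C5 is now a ring methylene, and the hydroxyl group now stands on a ring double bond. Gas phase, electronic energies, barriers from the minimum at the reactant end of the path; the geometries come from B3LYP-D3(BJ)/def2-SVP. 50.4 kcal/mol at B3LYP/def2-SVP, 50.1 kcal/mol at B3LYP-D3(BJ)/def2-SVP: this step's barrier moves by -0.3 kcal/mol between the two. That move has a median of -0.5 kcal/mol in its class (388 steps computed alike) and runs from -1.2 kcal/mol to +0.1 kcal/mol in eight of ten: this step lies inside that span. In the median the class hardly moves, by -0.5 kcal/mol: what matters is the allowance; what carries over to a next step computed alike is the barrier at B3LYP/def2-SVP plus the class's median, with an allowance of 0.7 kcal/mol, as an estimate of the barrier at B3LYP-D3(BJ)/def2-SVP: in the class itself that held for eight of ten or more of the steps. This step itself: 50.4 kcal/mol at B3LYP/def2-SVP against 50.1 kcal/mol at B3LYP-D3(BJ)/def2-SVP, 0.3 kcal/mol apart; with the median added 49.9 kcal/mol, 0.2 kcal/mol apart: within the allowance. This step is one of the 388 steps counted.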